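Start with what the forecaster could see: the drawn structures, the bonds that change, the level, the medium and the question asked. What it could not see was any number from the calculation. You begin from the same view, so here is the step as drawn: `CC[n:5]1[n:9][c:3](-c2cc(F)cc(F)c2)[o:2][c:8]1=O>>CC[N-:5][N+:9]#[C:3]c1cc(F)cc(F)c1.O=[C:8]=[O:2]`.

The step drawn here, read from left to right, is a loss of carbon dioxide from a 1,3,4-oxadiazol-2(3H)-one to a nitrile imine.

What can you read off the drawing? The ring has five atoms: O2, C3, N9, N5 and C8. C8 carries a carbonyl oxygen, N5 carries the ethyl group, and C3 carries the difluorophenyl ring. Two ring bonds break, C3-O2 and N5-C8. C8 leaves with O2 and the carbonyl oxygen as carbon dioxide. The other product is an open chain: N5 keeps the ethyl group and bears a formal negative charge, N9 bears a formal positive charge, and a triple bond joins N9 to C3, which keeps the aryl ring.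

Which ring bond should stretch further on the way to the transition state? The forecaster reasoned that cleaving N5-C8 would place negative charge on N5 and let C8 begin to straighten toward carbon dioxide. The forecaster thought that the lone pair on O2 would support positive character at C3 for as long as C3-O2 survived. N5-C8 should then be the more stretched bond at the transition state, and C3-O2 should trail it.

How high should the climb be? The forecaster argued that opening this ring to a high-energy dipole would be costly and that carbon dioxide would repay only part of that cost. It reasoned that the two fluorine atoms would slightly destabilize the cationic end. The forecaster judged that the step would need strong heating.

And what should the transition state look like? The forecaster reasoned that an energetically uphill step should put it past the midpoint in geometry. It thought that the trailing carbon-oxygen bond would keep it from looking like the product. The forecaster concluded that the transition state would be central.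

Now to the calculation. The transition state it locates has a single imaginary frequency of 227i cm-1.

Begin with the carbon-oxygen bond. The computed reactant has C3-O2 measuring 1.36 Å at the reactant end of the path. The optimised structure at the top of the path has C3-O2 measuring 2.46 Å at the transition state. The forecast of 1.75 Å for C3-O2 was 0.71 Å too short.

The nitrogen-carbon bond comes next. Here you find N5-C8 measuring 1.38 Å at the reactant end of the path. At the top of the path the calculation has N5-C8 measuring 1.68 Å at the transition state. The forecast of 2.05 Å for N5-C8 was 0.37 Å too long.

Now for the height of the climb. Unless something else is named, an energy here is an electronic energy with zero-point energy at ωB97M-V/def2-TZVP on geometries from B3LYP-D3(BJ)/def2-SVP in the gas phase and a barrier is counted from the minimum at the reactant end of the path. Over the whole step the calculation has a reaction energy of 45.7 kcal/mol in electronic energy with zero-point energy between the minima at the two ends of the path at ωB97M-V/def2-TZVP//B3LYP-D3(BJ)/def2-SVP in the gas phase. The climb itself comes out as a 59.2 kcal/mol barrier in electronic energy with zero-point energy above the minimum at the reactant end of the path at ωB97M-V/def2-TZVP//B3LYP-D3(BJ)/def2-SVP in the gas phase. The blind forecast of 38.0 kcal/mol for the barrier in electronic energy with zero-point energy above the minimum at the reactant end of the path at ωB97M-V/def2-TZVP//B3LYP-D3(BJ)/def2-SVP in the gas phase was 21.2 kcal/mol too low.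

How far have the bonds come at the top of that climb? By bond order is meant the Wiberg bond order in the IAO basis, by charge the IAO charge, at B3LYP-D3(BJ)/def2-SVP. For the two breaking bonds the calculation shows C3-O2 with a bond order of 0.12 at the transition state and N5-C8 with a bond order of 0.60. The remaining ring bonds have C3-N9 with a bond order of 2.21, C8-O2 with a bond order of 1.58 and N9-N5 with a bond order of 1.28. C3-O2 has covered 89% of the way to its product bond order, and N5-C8 has covered 48% of the way to its product bond order. On average the two breaking bonds stand at 68% of their change in bond order. The blind forecast that the transition state would be central does not hold: the saddle point is late.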